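`C[C:8]1(C)[C:1](=O)[O:4][C@H:3]1C(F)(F)F`

The question is which bonds change in this step, how large its barrier is, and what that barrier says for a further reaction of the same class.

Two methyl groups sit on C8, and a trifluoromethyl group and one hydrogen sit on C3, in the reaction as drawn: `C[C:8]1(C)[C:1](=O)[O:4][C@H:3]1C(F)(F)F>>C[C:8](C)=[CH:3]C(F)(F)F.O=[C:1]=[O:4]`. The step drawn here, read from left to right, is a loss of carbon dioxide from a beta-lactone ([2+2] cycloreversion to an alkene).

The reactant `C[C:8]1(C)[C:1](=O)[O:4][C@H:3]1C(F)(F)F` holds a four-membered ring of C8, C1, O4 and C3. C1 is the carbonyl carbon of that ring: it bears an oxygen outside the ring by a double bond, and it is joined to the ring oxygen O4 and to C8 by single bonds. O4 links C1 to C3. C8 has four carbon neighbours, namely its two methyl groups, C1 and C3, and it bears no hydrogen. C3 is the one stereocentre drawn, with its hydrogen, its trifluoromethyl group, O4 and C8 as the four neighbours. The ring therefore joins the carbon with the two methyl groups directly to the carbon with the trifluoromethyl group.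

Two ring bonds break, C8-C1 and C3-O4, and they lie on opposite sides of the ring. The two remaining ring bonds stay in place: C8-C3 rises to a double bond, and O4-C1 rises to a double bond. No bond forms between atoms that were apart in the reactant. The two methyl groups stay on C8, and the hydrogen and the trifluoromethyl group stay on C3. The carbonyl oxygen stays on C1.

One molecule thus gives two. The alkene `C[C:8](C)=[CH:3]C(F)(F)F` has a new double bond between C8 and C3, and its C3 is a stereocentre no longer. In `O=[C:1]=[O:4]`, C1 carries two double bonds, one to each oxygen.

B3LYP-D3(BJ)/def2-SVP for energies, geometries and harmonic frequencies alike, an ideal gas at 298.15 K and 1 atm; in this class one molecule passes through the saddle point, and barriers count from the reactant at its lowest located minimum. From electronic to Gibbs free energy a barrier adds three changes: zero-point energy, thermal enthalpy, and entropy times minus the temperature. A correction of -3.2 kcal/mol leads from 44.1 kcal/mol in electronic energy to 40.9 kcal/mol in free energy. One molecule keeps its translation and nearly all its rotation: the entropy term alone comes to -0.9 kcal/mol. 170 reactions of the class are counted: their median correction is -2.9 kcal/mol, and four of five run from -3.4 kcal/mol to -2.3 kcal/mol; here it lies inside that range. A margin of 0.6 kcal/mol around the electronic barrier less 2.9 kcal/mol took in at least four in five of these reactions: keep it for a further reaction. What the median correction gives here, 41.2 kcal/mol, misses the computed 40.9 kcal/mol by 0.3 kcal/mol: inside the margin.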